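`COC(=O)[c:4]1c(=O)o[cH:3][cH:2][cH:8]1.C[C:5]([N+](=O)[O-])=[CH2:1]`

The pyrone carbon C4 carries a methyl ester and stands next to the lactone carbonyl, while C3 stands next to the ring oxygen. In the nitroalkene, C5 carries the nitro group and a methyl group, and C1 is a bare methylene end. The step as drawn is `COC(=O)[c:4]1c(=O)o[cH:3][cH:2][cH:8]1.C[C:5]([N+](=O)[O-])=[CH2:1]>>COC(=O)[C@@:4]12C(=O)O[C@@H:3]([CH:2]=[CH:8]1)[CH2:1][C@@:5]2(C)[N+](=O)[O-]`.

The step drawn here, read from left to right, is a Diels-Alder reaction of a 2-pyrone with an alkene.

C4-C5 and C3-C1 are the two new bonds. In the drawn product, C4-C8, C2-C3 and C5-C1 each drop to a single bond, and C8-C2 rises to a double bond.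

The forecaster reasoned that the pyrone and the nitroalkene were both electron-poor. It thought that neither side would donate well and that the orbital gap would be wide. The forecaster expected the polarized alkene to help somewhat, but it thought that joining two adjacent fully substituted carbons would add cost. The forecaster concluded that the barrier should sit above that of a well-matched addition. For the overall energy, the forecaster reasoned that trading two pi bonds for two carbon-carbon single bonds should release energy. It expected the lost delocalization of the pyrone and the cramped bicyclic product to take back a share of that gain. The forecaster judged that the step would stay moderately downhill.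

Barriers are counted from the separated molecules; unless something else is named they are given in electronic energy, in the gas phase, at ωB97M-V/def2-TZVP//B3LYP-D3(BJ)/def2-SVP.

The calculation finds a 16.3 kcal/mol barrier in electronic energy above the separated molecules at ωB97M-V/def2-TZVP//B3LYP-D3(BJ)/def2-SVP in the gas phase. On the height of the climb, the blind forecast of 25.0 kcal/mol for the barrier in electronic energy above the separated molecules at ωB97M-V/def2-TZVP//B3LYP-D3(BJ)/def2-SVP in the gas phase was 8.7 kcal/mol too high.

Zero-point energy comes next, with a 17.8 kcal/mol barrier in electronic energy with zero-point energy above the separated molecules at ωB97M-V/def2-TZVP//B3LYP-D3(BJ)/def2-SVP in the gas phase. The enthalpy of activation is the heat that must be put in at constant pressure to take the starting molecules to the saddle point. Here the computed value is a 17.0 kcal/mol barrier in enthalpy above the separated molecules at ωB97M-V/def2-TZVP//B3LYP-D3(BJ)/def2-SVP in the gas phase. Free energy brings a 32.6 kcal/mol barrier in free energy (harmonic, 1 atm) above the separated molecules at ωB97M-V/def2-TZVP//B3LYP-D3(BJ)/def2-SVP in the gas phase. Treating the low modes after Grimme gives a 32.5 kcal/mol barrier in free energy (low modes after Grimme, 1 atm) above the separated molecules at ωB97M-V/def2-TZVP//B3LYP-D3(BJ)/def2-SVP in the gas phase. Changing the standard state as well gives a 30.6 kcal/mol barrier in free energy (low modes after Grimme, 1 M) above the separated molecules at ωB97M-V/def2-TZVP//B3LYP-D3(BJ)/def2-SVP in the gas phase. The harmonic free energy on that same standard state stands at a 30.7 kcal/mol barrier in free energy (harmonic, 1 M) above the separated molecules at ωB97M-V/def2-TZVP//B3LYP-D3(BJ)/def2-SVP in the gas phase.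

All of these count from the separated molecules. The two partners also form a complex at the reactant end of the path, and that minimum is a starting point of its own. From there the climb comes out as a 24.7 kcal/mol barrier in electronic energy above the complex of the two partners at ωB97M-V/def2-TZVP//B3LYP-D3(BJ)/def2-SVP in the gas phase. The same start in free energy has a 26.9 kcal/mol barrier in free energy (low modes after Grimme, 1 M) above the complex of the two partners at ωB97M-V/def2-TZVP//B3LYP-D3(BJ)/def2-SVP in the gas phase.

How far apart do the two zeros lie? Counted from the complex of the two partners the barrier in electronic energy at B3LYP-D3(BJ)/def2-SVP in the gas phase is 11.5 kcal/mol higher than counted from the separated molecules. Keep basis-set superposition in mind: with a double-zeta basis, partners that sit close use each other's basis functions, so the complex and the saddle point both come out a few kcal/mol too low relative to the separated molecules.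

Now for where the step leads. The path runs to a -21.3 kcal/mol reaction energy in electronic energy between the minima at the two ends of the path at ωB97M-V/def2-TZVP//B3LYP-D3(BJ)/def2-SVP in the gas phase. The same path has a -12.8 kcal/mol reaction energy in electronic energy between the minima at the two ends of the path at B3LYP-D3(BJ)/def2-SVP in the gas phase. The step shows a -30.1 kcal/mol reaction energy in electronic energy between the separate, relaxed molecules of the two sides at ωB97M-V/def2-TZVP//B3LYP-D3(BJ)/def2-SVP in the gas phase. The blind forecast of -17.0 kcal/mol for the reaction energy in electronic energy between the separate, relaxed molecules of the two sides at ωB97M-V/def2-TZVP//B3LYP-D3(BJ)/def2-SVP in the gas phase was 13.1 kcal/mol too high.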